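`O=[C:7]=[CH:9]F.N#Cc1cccc([CH:1]=[O:8])c1>>N#Cc1cccc([C@H:1]2[C@@H:9](F)[C:7](=O)[O:8]2)c1`

`O=[C:7]=[CH:9]Br.N#Cc1cccc([CH:1]=[O:8])c1>>N#Cc1cccc([C@@H:1]2[C@H:9](Br)[C:7](=O)[O:8]2)c1`

The two reactions shown share their class: either one, taken from left to right as drawn, is a [2+2] cycloaddition of a ketene with a carbonyl compound to a beta-lactone.

One change separates the two: the fluoro member has fluorine on C9, and the bromo member has bromine on C9. On the left-hand side of each stand two molecules. One is the halogen-bearing ketene, a chain of oxygen, C7 and C9, with C7 doubly bonded to both neighbours and C9 bearing one hydrogen and the halogen. The other is an aromatic aldehyde, identical in both members, with its carbon C1 doubly bonded to O8 and a cyano group meta to it on the ring. On the right-hand side of each stands one molecule, a beta-lactone whose four-membered ring is made of C1, C9, C7 and O8. Two new single bonds appear there: C9-C1 forms and C7-O8 forms. C9-C7 drops to a single bond, and C1-O8 drops to a single bond. No atom is lost or gained. The halogen sits directly on C9 on both sides, an atom whose bonds change. On the right-hand side, C9 is the ring carbon bonded to C1 and C7.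

What is compared throughout is the electronic reaction energy at B3LYP-D3(BJ)/def2-SVP; one definition serves both members: right-hand side less left-hand side, taken between the separate, relaxed molecules of the two sides; the four numbers rest on the structures optimised in the gas phase; lower means further towards the negative; at 1.0 kcal/mol or less apart, two reaction energies are too close to call.

For the reaction energy in the gas phase the calculation returns -39.8 kcal/mol for the fluoro member and -31.6 kcal/mol for the bromo member: the fluoro member is lower in reaction energy by 8.2 kcal/mol.

Taken in a conductor-like polarizable continuum model of toluene, the reaction energy is -40.2 kcal/mol in the fluoro member's case and -32.1 kcal/mol in the bromo member's; the difference comes to 8.1 kcal/mol, and the lower value belongs to the fluoro member.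

The difference, the bromo member's reaction energy less the fluoro member's, is what a formal exchange would cost or give: the bromo member's reaction forwards together with the fluoro member's backwards.

From the gas phase to the conductor-like model of toluene, -0.4 kcal/mol is the shift of the fluoro member's reaction energy and -0.5 kcal/mol that of the bromo member's; with its sign, the difference is +8.2 kcal/mol before and +8.1 kcal/mol after the change, 0.1 kcal/mol apart.

From 357 reactions of this class 461 pairs were formed and counted: by size, reaction energies shift by 0.2 kcal/mol in the median and differences change by 0.2 kcal/mol; eight in ten differences change by no more than 0.4 kcal/mol; for the 393 pairs that can be ranked in the gas phase, the ranking in the conductor-like model of toluene is the same in 387, reversed in none and too close to call in 6; this pair is part of that count.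

In the case of one more pair from this class, the difference in the gas phase is kept as the estimate in the conductor-like model of toluene, with 0.4 kcal/mol either way covering eight cases out of ten; in 387 of the 393 ranked pairs the lower member stays the same; here the difference is no steadier than a single reaction energy, whose median shift is 0.2 kcal/mol against 0.2 kcal/mol; the 0.4 kcal/mol reflects how the differences scatter, not how accurate the continuum model is.

This pair: a change of 0.1 kcal/mol in the difference, within the 0.4 kcal/mol that covers eight pairs in ten; in the gas phase as in the conductor-like model of toluene, the lower reaction energy belongs to the fluoro member.

How often such an estimate holds was counted on some computed cases of the class; for further cases it may hold less often.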